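A: Both reactants are built on a five-membered carbon ring. In `CO[C:8]1=[CH:6][CH:2]=[CH:1][C@@H:3]1[SiH3:9]` a methoxy group sits on C8, and in `[SiH3:9][C@@H:3]1[CH:1]=[CH:2][CH:6]=[C:8]1c1ncco1` an oxazol-2-yl group sits on C8. In both, the silyl group sits on the neighbouring carbon C3.

B: Which bonds have to change?

A: Si9-C3 breaks and Si9-C8 forms. C3-C1 and C6-C2 rise to double bonds, while C8-C6 and C2-C1 drop to single bonds. In the products `CO[C:8]1([SiH3:9])[CH:6]=[CH:2][CH:1]=[CH:3]1` and `[SiH3:9][C:8]1(c2ncco2)[CH:3]=[CH:1][CH:2]=[CH:6]1`, C8 holds both the silyl group and the varied group.

B: So the change stands on an atom that gains a bond?

A: Yes, on C8 itself, and C3 is the atom next to it.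

B: What would one expect from the structures alone?

A: The forecaster reasoned that silicon would carry partial positive character at the transition state. It expected the ring carbons to hold the negative density, and it expected some of that density to sit on C8. It thought the oxazol-2-yl group could absorb part of that density. It argued that the methoxy group would push lone-pair density into the same position. The forecaster expected the oxazol-2-yl member to have the lower barrier, and it guessed a figure for the gap.

B: And the computed barriers?

A: Unless something else is named, an energy here is an electronic energy at ωB97M-V/def2-TZVP on geometries from B3LYP-D3(BJ)/def2-SVP in the gas phase, and a barrier is counted from the reactant at its lowest located minimum. The blind forecast that the oxazol-2-yl member would have the lower barrier holds: the barrier in electronic energy above the reactant at its lowest located minimum at ωB97M-V/def2-TZVP//B3LYP-D3(BJ)/def2-SVP in the gas phase for the oxazol-2-yl member, 15.0 kcal/mol, is lower than that for the methoxy member, 19.3 kcal/mol. As for the size of the gap, the blind forecast of 2.0 kcal/mol for the gap by which the oxazol-2-yl member would lie below the other, both barriers taken in electronic energy above the reactant at its lowest located minimum at ωB97M-V/def2-TZVP//B3LYP-D3(BJ)/def2-SVP in the gas phase, came out 2.3 kcal/mol too small.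

B: Taken from one member to the other?

A: In the calculation, the barrier in electronic energy above the reactant at its lowest located minimum at ωB97M-V/def2-TZVP//B3LYP-D3(BJ)/def2-SVP in the gas phase of the oxazol-2-yl member lies 4.3 kcal/mol below that of the methoxy member.

B: What do the two transition states show?

A: Charges are IAO charges and bond orders are Wiberg bond orders in the IAO basis, at B3LYP-D3(BJ)/def2-SVP. Start at C8, the carbon that carries the varied group. The charge on C8 at the transition state of the oxazol-2-yl member, -0.13 e, is more negative than that at the transition state of the methoxy member, 0.09 e.

B: And the migrating silicon?

A: For Si9, the charge on Si9 at the transition state of the methoxy member, 0.67 e, is more negative than that at the transition state of the oxazol-2-yl member, 0.70 e.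

B: The two bonds themselves, Si9-C8 and Si9-C3?

A: The two members are about the same in the mean share of their change in bond order that the two forming and breaking bonds have made, the charge on C3 and the synchronicity, all at the transition state.

B: Where does the step end?

A: The reaction energy in electronic energy between the separate, relaxed molecules of the two sides at ωB97M-V/def2-TZVP//B3LYP-D3(BJ)/def2-SVP in the gas phase for the methoxy member, 14.1 kcal/mol, is higher than that for the oxazol-2-yl member, 6.4 kcal/mol.

B: One last check on the barriers?

A: The barrier in electronic energy above the reactant at its lowest located minimum at B3LYP-D3(BJ)/def2-SVP in the gas phase for the oxazol-2-yl member, 18.0 kcal/mol, is lower than that for the methoxy member, 20.9 kcal/mol.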